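`CC(=O)[N-:2][N+:8](C)=[CH2:5].Fc1ccc([C:9]#[CH:7])cc1`

Look at what sits on the reacting atoms before anything else. N2 carries the acetyl group and a formal negative charge. Its neighbour N8 carries a methyl group and a formal positive charge, and N8 is double-bonded to C5, a bare methylene end. On the other molecule, C9 of the triple bond bears a para-fluorophenyl ring, and C7 is the terminal carbon with its one hydrogen. Here is the reaction as drawn: `CC(=O)[N-:2][N+:8](C)=[CH2:5].Fc1ccc([C:9]#[CH:7])cc1>>CC(=O)[N:2]1[N:8](C)[CH2:5][CH:7]=[C:9]1c1ccc(F)cc1`.

Which bonds change? Two bonds form, C5-C7 and N2-C9. C5-N8 drops to a single bond, and C7-C9 drops to a double bond. The product holds a five-membered ring, with the acetyl group and the methyl group on its two nitrogens.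

The step drawn here, read from left to right, is a 1,3-dipolar cycloaddition of an azomethine imine to an alkyne.

Now the question for today: what is "the barrier" of this step? You have one saddle point. How many numbers can you honestly quote for it? Which kind of energy do you take, and from where do you count?

Take this as home base: the level is ωB97M-V/def2-TZVP//B3LYP-D3(BJ)/def2-SVP in the gas phase, the energies are given in electronic energy and a barrier is counted from the separated molecules, unless something else is named. On that basis the step has a 12.4 kcal/mol barrier in electronic energy above the separated molecules at ωB97M-V/def2-TZVP//B3LYP-D3(BJ)/def2-SVP in the gas phase.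

What happens when you leave the bare electronic energy? Include the zero-point energy, and the step has a 13.0 kcal/mol barrier in electronic energy with zero-point energy above the separated molecules at ωB97M-V/def2-TZVP//B3LYP-D3(BJ)/def2-SVP in the gas phase. The enthalpy of activation is the difference in heat content between the saddle point and the starting molecules, with zero-point and thermal terms included. For this step the calculation gives a 12.8 kcal/mol barrier in enthalpy above the separated molecules at ωB97M-V/def2-TZVP//B3LYP-D3(BJ)/def2-SVP in the gas phase. And free energy? Here you meet a 25.5 kcal/mol barrier in free energy (harmonic, 1 atm) above the separated molecules at ωB97M-V/def2-TZVP//B3LYP-D3(BJ)/def2-SVP in the gas phase. What if you treat the low modes differently? The treatment after Grimme brings a 26.4 kcal/mol barrier in free energy (low modes after Grimme, 1 atm) above the separated molecules at ωB97M-V/def2-TZVP//B3LYP-D3(BJ)/def2-SVP in the gas phase. Now the standard state, the last thing to change. With the harmonic treatment you arrive at a 23.6 kcal/mol barrier in free energy (harmonic, 1 M) above the separated molecules at ωB97M-V/def2-TZVP//B3LYP-D3(BJ)/def2-SVP in the gas phase. With the low modes after Grimme you arrive at a 24.5 kcal/mol barrier in free energy (low modes after Grimme, 1 M) above the separated molecules at ωB97M-V/def2-TZVP//B3LYP-D3(BJ)/def2-SVP in the gas phase.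

Now the other choice: from where do you count? Two partners offer two starting points, the separated molecules and the complex they form, which is the minimum at the reactant end of the path. Take the complex as your zero, and the calculation finds a 15.0 kcal/mol barrier in electronic energy above the complex of the two partners at ωB97M-V/def2-TZVP//B3LYP-D3(BJ)/def2-SVP in the gas phase. The same zero in free energy brings a 17.2 kcal/mol barrier in free energy (harmonic, 1 M) above the complex of the two partners at ωB97M-V/def2-TZVP//B3LYP-D3(BJ)/def2-SVP in the gas phase. How far apart do the two zeros lie? Counted from the complex of the two partners the barrier in electronic energy at B3LYP-D3(BJ)/def2-SVP in the gas phase is 5.7 kcal/mol higher than counted from the separated molecules. The depth of the complex is no sharp number here: in a double-zeta basis close partners borrow each other's basis functions, and that lowers both the complex and the transition state by a few kcal/mol against the separated molecules.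

Where does the step lead? The path shows a -53.4 kcal/mol reaction energy in electronic energy between the minima at the two ends of the path at B3LYP-D3(BJ)/def2-SVP in the gas phase. The step has a -55.7 kcal/mol reaction energy in electronic energy between the minima at the two ends of the path at ωB97M-V/def2-TZVP//B3LYP-D3(BJ)/def2-SVP in the gas phase.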